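Which bonds have to be made and which broken, and between which labelled atoms? Put the drawing in front of you and read them off: `C[C@H:6]1[CH:2]=[C:1](F)[CH2:9][S:7]1(=O)=O>>C/[CH:6]=[CH:2]\[C:1](F)=[CH2:9].O=[S:7]=O`. The step drawn here, read from left to right, is a cheletropic loss of sulfur dioxide from a 3-sulfolene to a diene.

Walk around the ring on the left with me. From S7 you go to C6, then to C2, then to C1, then to C9, and from C9 back to S7: five atoms, so you are looking at a five-membered ring with one sulfur in it. What does S7 carry besides its two ring bonds? Two oxygens, each drawn with a double bond, and these stay on S7 from left to right.

Now the bonds. Which ones must go? C6-S7 breaks, and C9-S7 breaks. That is the whole list of bonds lost, and S7 leaves with its two oxygens as `O=S=O`. Which must be made? No new bond joins two atoms that were apart: you will look in vain for a pair of atoms bonded on the right and unconnected on the left. What changes is the order of the bonds along the chain of four carbons. C6-C2, drawn single on the left, rises to a double bond. C1-C9, also drawn single, rises to a double bond. C2-C1, the one double bond of the ring, drops to a single bond. Follow the chain C6, C2, C1, C9 from end to end on the right and you have the diene `C=C(F)/C=C\C`, with a double bond at each end and a single bond in the middle.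

What does this step carry at the reacting atoms? C6 bears a methyl group and one hydrogen, and on the left it is drawn as a stereocentre. On the right that stereocentre is gone, and C6 is a doubly bonded carbon with the same methyl group and hydrogen. C2 stands between C6 and C1 and bears one hydrogen. C1 bears the fluorine on both sides of the arrow. C9 is a methylene carbon on both sides, next to the carbon with the fluorine. So the two carbons that part from S7 are unlike as drawn: C6 has the methyl group, C9 two hydrogens. And the double bond at C6? As drawn, C6-C2 has the methyl group and C1 on the same side.

Energies are electronic, at B3LYP-D3(BJ)/def2-SVP in the gas phase, counted from the minimum at the reactant end of the path; how far a bond has come means the share made of its change in Wiberg bond order between the path's two ends. The barrier comes to 21.5 kcal/mol, the reaction energy to +0.2 kcal/mol. At the saddle point C6-S7 measures 2.43 Å (bond order 0.28) and C9-S7 measures 2.24 Å (bond order 0.39). The 408 steps of its class, computed alike, have a median of 54% for how far the two breaking bonds have come at the saddle point, and eight of ten lie between 50% and 58%; here it is 55% on the mean: this step lies inside that span. Up to a reaction energy of +1.1 kcal/mol, their median, these steps make up the half with the lower reaction energies, with saddle points at a median of 54%; the other half at 55%: in this class the two halves do not part clearly; this step is of the half with the lower reaction energies. Its class beside two others computed alike, in the order of their median reaction energies; each gives that median and the median of how far the bonds have come at the saddle points: a Diels-Alder reaction, 3,848 steps: -34.9 kcal/mol, 35%; a 6 pi electrocyclic ring closure, 174 steps: -22.7 kcal/mol, 40%; this step's class, 408 steps: +1.1 kcal/mol, 54%. With the geometries unchanged, a better level, ωB97M-V/def2-TZVP, gives this step a barrier of 36.1 kcal/mol. For steps of this kind ωB97M-V/def2-TZVP puts the reaction energy about 13 kcal/mol higher than B3LYP-D3(BJ)/def2-SVP does, which would make it about +13 kcal/mol for this step. At ωB97M-V/def2-TZVP the median reaction energy for this step's class would be about +14 kcal/mol in place of +1.1 kcal/mol.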